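`COC[C@@:6]1(F)[CH:3]=[CH:1][C:9]1=O`

What has to be known here, and how much of it can be read off the drawing alone? On the saturated ring carbon C6 sit a fluorine and a methoxymethyl group. On one side of C6 stands C9, the carbonyl carbon with its oxygen. On the other side stands C3, a ring carbon with one hydrogen. C3 is joined by the ring double bond to C1, which also bears one hydrogen and is bonded to C9. The drawn ring is four-membered. The step as drawn is `COC[C@@:6]1(F)[CH:3]=[CH:1][C:9]1=O>>COC/[C:6](F)=[CH:3]\[CH:1]=[C:9]=O`. As drawn, from left to right, this step is an electrocyclic ring opening of a cyclobutenone to a vinylketene.

Set side by side, the two structures say which bonds have to change. C9-C6 breaks. C9-C1 rises to a double bond, C3-C6 rises to a double bond, and C1-C3 drops to a single bond. One bond breaks and none forms. The carbonyl oxygen stays on C9, and the fluorine and the methoxymethyl group stay on C6. The drawing settles this list of bonds, and it says nothing on how high the path climbs or where along it the top lies.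

The forecaster reasoned that the carbonyl at C9 would polarize the breaking bond and make it easier to break than an ordinary carbon-carbon bond. It reasoned that the lone pairs of the fluorine on C6 would stabilize the transition state when the fluorine rotated outward. The forecaster expected a barrier somewhat below that of the bare ring with neither substituent. The forecaster pictured C9-C6 at an intermediate extension and the two substituents partway through their rotation at the transition state. It concluded that the transition state would be central. The forecaster argued that the bond breaking and the reorganization of the pi system should be coupled in one motion with no intermediate. It inferred that the path would run in one stage.

On what scale are heights to be read? Barriers are counted from the minimum at the reactant end of the path; unless something else is named they are given in electronic energy, in the gas phase, at B3LYP-D3(BJ)/def2-SVP. And what does a number for a bond mean? The bond orders are of Wiberg's kind, in the IAO basis.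

With both scales fixed, what is there to see along the way? The atoms to watch are C9 and C6, the pair whose link breaks. 3% into the stretch of the path in which the bonds change, the electronic energy at B3LYP-D3(BJ)/def2-SVP in the gas phase stands at 4.6 kcal/mol above the minimum at the reactant end of the path; C9-C6 is 1.65 Å long (bond order 0.82).

The next thing to ask about is the summit: how high does the energy stand there? The climb comes out as a barrier of 22.8 kcal/mol in electronic energy above the minimum at the reactant end of the path at B3LYP-D3(BJ)/def2-SVP in the gas phase. Beside it stands a barrier of 26.7 kcal/mol in electronic energy above the minimum at the reactant end of the path at ωB97M-V/def2-TZVP//B3LYP-D3(BJ)/def2-SVP in the gas phase. The blind forecast of 25.0 kcal/mol for the barrier in electronic energy above the minimum at the reactant end of the path at B3LYP-D3(BJ)/def2-SVP in the gas phase lies 2.2 kcal/mol over the calculated value.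

A height alone leaves open where the summit stands. Where on the path does it lie? The transition state lies at 65% of the stretch of the path in which the bonds change. What does the breaking bond look like at that spot? 65% into the stretch of the path in which the bonds change, the electronic energy at B3LYP-D3(BJ)/def2-SVP in the gas phase stands at 22.8 kcal/mol above the minimum at the reactant end of the path; C9-C6 is 2.10 Å long (bond order 0.38). And how far along the stretch does that one bond reach its midpoint? C9-C6 is half changed at 59% of the stretch of the path in which the bonds change. For the place of the saddle point, the blind forecast that the transition state would be central does not hold: judged by how far the bond changes have come, the transition state is late. How many phases do the bond changes fall into? The forecast that the path would run in one stage holds: along the path the bonds change in one stage.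

One more look remains, past the summit, at the same pair of atoms. How much of the link between C9 and C6 is left there? 97% into the stretch of the path in which the bonds change, the electronic energy at B3LYP-D3(BJ)/def2-SVP in the gas phase stands at 13.3 kcal/mol above the minimum at the reactant end of the path; C9-C6 is 2.42 Å long (bond order 0.11). The point at 97% of that stretch is not the path's end: its energy stands 21.8 kcal/mol above the minimum at the product end of the path. The whole step carries a -8.5 kcal/mol reaction energy in electronic energy between the minima at the two ends of the path at B3LYP-D3(BJ)/def2-SVP in the gas phase.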